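`[Cl:2][C:8][Cl:4].[CH:7]#[CH:5]>>[Cl:2][C:8]1([Cl:4])[CH:7]=[CH:5]1`

`[Cl:2][C:8][Cl:4].CC(C)[C:5]#[CH:7]>>CC(C)[C:5]1=[CH:7][C:8]1([Cl:2])[Cl:4]`

Taken from left to right as drawn, the one reaction is an addition of a singlet carbene to an alkyne (a cyclopropene forms) and so is the other.

The single change between the two: the group on C5 is a hydrogen atom in the hydrogen member and an isopropyl group in the isopropyl member. Left-hand side, in each member: two molecules, the carbene, with C8 carrying Cl2 and Cl4, and the alkyne, with its C7-C5 triple bond. Right-hand side: one molecule, a cyclopropene, its three-membered ring made of C8, C7 and C5. New on the right, for both members: the bonds C8-C7 and C8-C5. No bond is gone outright; C7-C5 is triple on the left and double on the right, where it is part of the ring. C5 is itself an atom whose bonds change, so the varied group sits directly on such an atom: on an alkyne carbon on the left, on a ring carbon on the right.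

In the solvent model no structure is relaxed again: reactants and products stand as optimised in the gas phase; the four reaction energies are electronic energies, computed at B3LYP-D3(BJ)/def2-SVP; which member has the lower, that is the more negative, reaction energy is said only for differences above 1.0 kcal/mol; a reaction energy is, for both members, the difference between the separate, relaxed molecules of the two sides, left-hand side subtracted from right-hand side.

The reaction energies in the gas phase are -69.8 kcal/mol (the hydrogen member) and -73.5 kcal/mol (the isopropyl member); the two differ by 3.7 kcal/mol, with the isopropyl member the lower.

Taken in a conductor-like polarizable continuum model of acetonitrile, the reaction energy is -69.0 kcal/mol in the hydrogen member's case and -72.8 kcal/mol in the isopropyl member's; the two differ by 3.8 kcal/mol, with the isopropyl member the lower.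

The difference, the isopropyl member's reaction energy less the hydrogen member's, is what a formal exchange would cost or give: the isopropyl member's reaction forwards together with the hydrogen member's backwards.

As the medium changes, the hydrogen member's reaction energy shifts by +0.8 kcal/mol, the isopropyl member's by +0.7 kcal/mol; the difference was -3.7 kcal/mol and becomes -3.8 kcal/mol: a change of 0.1 kcal/mol.

The count for this class covers 177 pairs built from 135 reactions: one reaction energy shifts by 0.4 kcal/mol and a pair's difference by 0.3 kcal/mol (median sizes); in eight pairs out of ten the difference changes by 0.7 kcal/mol at most; ranking is possible in the gas phase for 79 pairs: in the conductor-like model of acetonitrile the ranking comes out the same in 67, opposite in none, too close to call in 12; this pair was itself counted.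

For a pair of the class that was not counted, carry the difference in the gas phase over unchanged; eight times out of ten the difference in the conductor-like model of acetonitrile lies within 0.7 kcal/mol of that; the lower member stays the lower in 67 of 79 pairs that can be ranked; one reaction energy alone shifts by 0.4 kcal/mol in the median, more than the 0.3 kcal/mol of a difference but short of double; the counts compare one setting with the other and give no verdict on the continuum model.

This pair: a change of 0.1 kcal/mol in the difference, within the 0.7 kcal/mol that covers eight pairs in ten; and the isopropyl member keeps the lower reaction energy from the gas phase to the conductor-like model of acetonitrile.

How often such an estimate holds was counted on some computed cases of the class; for further cases it may hold less often.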